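`CC[N+:2](=[CH2:8])[O-:3].C/[N:1]=[CH:6]/CC(F)F`

Note to self, start with the ring: at the saddle point the reacting atoms C8, N2, O3, N1 and C6 form a ring of five atoms, in the reaction `CC[N+:2](=[CH2:8])[O-:3].C/[N:1]=[CH:6]/CC(F)F>>CC[N:2]1[CH2:8][C@@H:6](CC(F)F)[N:1](C)[O:3]1`. As drawn, from left to right, this step is a 1,3-dipolar cycloaddition of a nitrone to an imine. This way round is one of two ways in which these two partners could add; calculation alone does not settle which way such partners take in an experiment. The nitrone `[CH2:8]=[N+:2]([O-:3])CC` has an ethyl group on N2, which bears the formal positive charge; O3 bears the formal negative charge, and C8 is a methylene end, double-bonded to N2. The imine `C/[N:1]=[CH:6]/CC(F)F` has its double bond between N1 and C6, a methyl group on N1, and a hydrogen and a difluoroethyl group on C6. Two bonds form: C8-C6 joins the methylene end to the imine carbon, and O3-N1 joins the nitrone oxygen to the imine nitrogen. C8-N2 drops to a single bond, and C6-N1 drops to a single bond. The transition state is endo, with the methyl group on N1 pointing to the side of N2. The product `CC[N:2]1[CH2:8][C@@H:6](CC(F)F)[N:1](C)[O:3]1` is a neutral heterocycle in which O3 links N2 and N1, and C6 is now a stereocentre. Both barriers count from the separated molecules, at B3LYP-D3(BJ)/def2-SVP in the gas phase, with geometries and harmonic frequencies of that level; in this class two molecules meet at the saddle point. To the electronic barrier is added the change in zero-point energy, the energy that a molecule's vibrations keep even at absolute zero. With zero-point energy the barrier of this step reads 20.5 kcal/mol, in electronic energy 18.8 kcal/mol: they differ by the correction, +1.7 kcal/mol. The corrections of 65 counted steps of the class have a median of +2.0 kcal/mol; four fifths lie from +1.6 kcal/mol to +2.2 kcal/mol; the step told here lies inside that range. Add 2.0 kcal/mol to a further step's electronic barrier to estimate its barrier with zero-point energy; of the class's counted steps at least four in five lay within the margin, 0.4 kcal/mol. Applied here the rule yields 20.8 kcal/mol, the calculation 20.5 kcal/mol; that leaves 0.3 kcal/mol, which is inside the margin.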